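`Cl[C:7][CH2:6]c1ccoc1`

C7 carries a chlorine atom and one further bond, to C6, and it bears no hydrogen. C6 next door carries two hydrogens, one of them named H6, and a five-membered ring with one oxygen atom, joined through a ring carbon. The reaction as drawn is `Cl[C:7][CH2:6]c1ccoc1>>Cl/[CH:7]=[CH:6]/c1ccoc1`.

The step drawn here, read from left to right, is a 1,2-shift of hydrogen in a singlet carbene.

H6-C7 forms and H6-C6 breaks, while C6-C7 rises to a double bond. The chlorine stays on C7 and the ring stays on C6, and the product is `Cl/C=C/c1ccoc1`.

Two questions stand open. How high is the barrier for this move of H6, and from what point is that height counted? And what becomes of the value when the energy is taken at other levels?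

One convention comes before any number: the level is ωB97M-V/def2-TZVP//B3LYP-D3(BJ)/def2-SVP in the gas phase, the energies are given in electronic energy and a barrier is counted from the reactant at its lowest located minimum, unless something else is named.

The transfer of H6 from C6 to C7 meets a barrier of 7.3 kcal/mol in electronic energy above the reactant at its lowest located minimum at ωB97M-V/def2-TZVP//B3LYP-D3(BJ)/def2-SVP in the gas phase.

Where does that count begin, and what does a second starting point give? From the second starting point, the calculation has a barrier of 7.4 kcal/mol in electronic energy above the minimum at the reactant end of the path at ωB97M-V/def2-TZVP//B3LYP-D3(BJ)/def2-SVP in the gas phase.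

Now the level. Suppose the saddle point and the minima stay as they are and the method for the energy changes: what comes out?

The barrier in electronic energy above the reactant at its lowest located minimum in the gas phase, always with the saddle point and the minima on both sides as optimised at B3LYP-D3(BJ)/def2-SVP, comes to 7.6 kcal/mol at B3LYP-D3(BJ)/def2-SVP, 7.3 kcal/mol at B3LYP/6-31G(d), 8.3 kcal/mol at B3LYP-D3(BJ)/6-31G(d) and 7.3 kcal/mol at ωB97M-V/def2-TZVP.

Two of these values can be set against the value at the level of the geometries.

Set against B3LYP-D3(BJ)/def2-SVP, B3LYP/6-31G(d)//B3LYP-D3(BJ)/def2-SVP moves the barrier, counted from the reactant at its lowest located minimum, by 0.3 kcal/mol: the two values count as about the same; both barriers are in electronic energy in the gas phase.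

The other comparison has the same form.

Set against B3LYP-D3(BJ)/def2-SVP, B3LYP-D3(BJ)/6-31G(d)//B3LYP-D3(BJ)/def2-SVP moves the barrier, counted from the reactant at its lowest located minimum, by 0.7 kcal/mol: the two values count as about the same; both barriers are in electronic energy in the gas phase.

Where does the step lead? H6 ends on C7, and C6 and C7 are joined by a double bond in the product.

The step shows a -65.7 kcal/mol reaction energy in electronic energy between the minima at the two ends of the path at B3LYP-D3(BJ)/def2-SVP in the gas phase.

It also shows a -60.9 kcal/mol reaction energy in electronic energy between the minima at the two ends of the path at ωB97M-V/def2-TZVP//B3LYP-D3(BJ)/def2-SVP in the gas phase.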